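In `FC(F)(F)[C:3]([CH:4]=[CH2:8])=[O:2].CCO[CH:6]=[CH2:5]>>CCO[C@H:6]1[CH2:8][CH:4]=[C:3](C(F)(F)F)[O:2][CH2:5]1`, two bonds have to be made, C8-C6 and O2-C5, and no pair of atoms is parted altogether. The step drawn here, read from left to right, is a hetero-Diels-Alder reaction of a heterodiene with an alkene.

What are the two molecules? The first, `[CH2:8]=[CH:4][C:3](=[O:2])C(F)(F)F`, is a ketone. Its carbonyl carbon C3 is double-bonded to O2, bears the trifluoromethyl group and is joined to C4, and C4 is double-bonded to the methylene end C8. The chain of O2, C3, C4 and C8 is the heterodiene. The second, `[CH2:5]=[CH:6]OCC`, is ethyl vinyl ether, the alkene of the step. Its C6 bears the ethoxy group and one hydrogen and is double-bonded to the methylene end C5.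

Which end meets which? The new C8-C6 bond joins the methylene end of the heterodiene to the carbon with the ethoxy group. The new O2-C5 bond joins the oxygen of the heterodiene to the methylene end of the alkene.

What becomes of the bonds already there? C3-O2 drops to a single bond, C8-C4 drops to a single bond, and C6-C5 drops to a single bond. C4-C3 rises to a double bond.

What shape do the reacting atoms take? At the saddle point they form a ring of six atoms, and the transition state is exo.

What is new in the product, `CCO[C@H:6]1[CH2:8][CH:4]=[C:3](C(F)(F)F)[O:2][CH2:5]1`? A six-membered ring closes, with O2 as its ring oxygen. C3 now bears O2 and the trifluoromethyl group on the ring's double bond, C8 and C5 are methylene groups of the ring, and C6 is a stereocentre, drawn in one configuration, with the ethoxy group and one hydrogen.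

Counted from the separated molecules: electronic energies, gas phase, geometries from B3LYP-D3(BJ)/def2-SVP throughout. This step's barrier reads 20.4 kcal/mol at B3LYP-D3(BJ)/def2-SVP and 24.9 kcal/mol at B3LYP-D3(BJ)/def2-TZVP, a move by +4.5 kcal/mol. The 153 steps of its class computed alike show +3.8 kcal/mol in the median for that change, eight of ten between +3.0 kcal/mol and +4.5 kcal/mol: this step lies at the upper edge of that span. Add the class's median to a barrier at B3LYP-D3(BJ)/def2-SVP: in eight of ten or more of these steps the sum lay within 0.8 kcal/mol of the barrier at B3LYP-D3(BJ)/def2-TZVP; on a next step of the class allow for as much. On this step itself 20.4 kcal/mol with the median added gives 24.2 kcal/mol, 0.7 kcal/mol from the 24.9 kcal/mol at B3LYP-D3(BJ)/def2-TZVP: within that allowance; without the median added the miss is 4.5 kcal/mol; this step is one of the 153 steps counted.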